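I start with the drawing: `O=[C:2]=[C:3](F)F.CC[C:6]#[C:8]C[Si](C)(C)C>>CC[C:6]1=[C:8](C[Si](C)(C)C)[C:3](F)(F)[C:2]1=O`. I read the groups. C3 carries two fluorines and is doubly bonded to C2. C2 carries the oxygen. C6 carries an ethyl group. C8 carries a methylene group, and that methylene bears the trimethylsilyl group. Partner A is `O=[C:2]=[C:3](F)F`, which bears C2 and C3, and partner B is `CC[C:6]#[C:8]C[Si](C)(C)C`, which bears C6 and C8. The step drawn here, read from left to right, is a [2+2] cycloaddition of a ketene with an alkyne to a cyclobutenone.

Now the bonds. C3-C8 forms. C2-C6 forms. That makes two new bonds between the partners. C3-C2 drops to a single bond. C6-C8 goes from a triple bond to a double bond. The product holds a four-membered ring. I have two questions. Do the new bonds grow in step, or does one of them run ahead? And where between the two ends of the path does the saddle point lie?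

I go to the saddle point. It has C3-C8 at 2.80 Å and C2-C6 at 2.08 Å at the transition state. One convention comes in here. The charges are IAO charges and the bond orders are of Wiberg's kind, in the IAO basis, at B3LYP-D3(BJ)/def2-SVP. The new bonds stand at a C2-C6 bond order of 0.26 at the transition state and a C3-C8 bond order of 0.04. That settles my first question. At the transition state, C3-C8 is less advanced than C2-C6. In terms of progress, C2-C6 has covered 25% of the way to its product bond order at the transition state, and C3-C8 has covered 4% of the way to its product bond order. Now the second question. The two forming bonds have made 14% of their change in bond order on average. The saddle point is early.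

Which partner gives electrons, and what does it cost to bend each one into shape? These are questions of energy. The setting, unless another is named: electronic energy, PBE0-D3(BJ)/def2-TZVP//B3LYP-D3(BJ)/def2-SVP, the gas phase, with a barrier measured from the separated molecules. I take the orbitals now. The gap from the HOMO of partner B to the LUMO of partner A at B3LYP-D3(BJ)/def2-SVP, 3.6 eV, is smaller than the gap from the HOMO of partner A to the LUMO of partner B at B3LYP-D3(BJ)/def2-SVP, 7.6 eV. The bending comes next. The electronic distortion energy of partner B at B3LYP-D3(BJ)/def2-SVP in the gas phase, 2.7 kcal/mol, is smaller than that of partner A, 13.0 kcal/mol. Against this I set an electronic interaction energy of -21.5 kcal/mol between the two distorted partners at the transition state at B3LYP-D3(BJ)/def2-SVP in the gas phase.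

How high is the barrier? The calculation gives a -4.1 kcal/mol barrier at PBE0-D3(BJ)/def2-TZVP//B3LYP-D3(BJ)/def2-SVP in the gas phase, in electronic energy, above the separated molecules. Beside it stands a 0.3 kcal/mol barrier at PBE0-D3(BJ)/def2-TZVP//B3LYP-D3(BJ)/def2-SVP in the gas phase, in electronic energy, above the complex of the two partners. The minus sign means that the saddle point lies below the separated molecules, which first bind to a complex 4.4 kcal/mol below them. Where does the step end? It ends with a -82.0 kcal/mol reaction energy at PBE0-D3(BJ)/def2-TZVP//B3LYP-D3(BJ)/def2-SVP in the gas phase, in electronic energy, between the separate, relaxed molecules of the two sides.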